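Which bonds have to be made and broken in `O=[C:1]=[CH:6]Cl.O=[C:4]=[CH:7]Cl>>O=[C:1]1[C@H:6](Cl)[C:4](=O)[C@@H:7]1Cl`?

The step drawn here, read from left to right, is a [2+2] cycloaddition of two ketenes to a cyclobutane-1,3-dione.

On the left you have two molecules of the same chloroketene. In one, C1 carries the oxygen and stands double-bonded to C6, which carries a chlorine and a hydrogen. In the other, C4 carries the oxygen and stands double-bonded to C7, which likewise carries a chlorine and a hydrogen. What is new on the right? C6-C4 forms, and C1-C7 forms, so each new bond joins a chlorine-bearing carbon of one molecule to the oxygen-bearing carbon of the other. And what is gone? C6-C1 drops to a single bond, and C7-C4 drops to a single bond, while no atom leaves either molecule. How many molecules do you count on the right? One, a four-membered carbon ring with two carbonyl groups. The drawing gives a definite configuration at C6 and at C7.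

In this class two molecules become one; a reaction energy here is the product side's energy less the reactant side's, taken between the separate, relaxed molecules of the two sides; the level is B3LYP-D3(BJ)/def2-SVP in the gas phase, for geometries and harmonic frequencies too; free energies are for ideal gases at 298.15 K, each species at 1 atm. A correction of +16.4 kcal/mol leads from this step's reaction energy of -32.9 kcal/mol in electronic energy to -16.5 kcal/mol in free energy. The entropy term alone comes to +14.0 kcal/mol: the product is one molecule where two moved and turned freely, and that motion is now vibration; the remaining +2.4 kcal/mol of the correction comes from zero-point energy and thermal enthalpy. Over 22,021 computed steps of every class in which two molecules become one (up to 28 non-hydrogen atoms), around a median of +18.1 kcal/mol, four in five of the corrections lie from +16.1 kcal/mol to +19.7 kcal/mol; so a step of no known class is estimated by its electronic reaction energy plus 18.1 kcal/mol, with 2.0 kcal/mol as the margin. The margin is too narrow for some kinds of joining, though, whose correction is only about 15 kcal/mol. The 52 steps counted for this class have their median correction at +16.6 kcal/mol, and four in five of the corrections lie between +15.8 kcal/mol and +17.3 kcal/mol; the step told here stands inside that range. The class's rule gives a further step's reaction energy in free energy as its electronic reaction energy plus 16.6 kcal/mol, give or take 0.8 kcal/mol, as far as that range reaches from the median; such a margin covers the correction alone and says nothing of how accurate either reaction energy is. The coarser rule, worked on this step, gives -14.8 kcal/mol where the calculation has -16.5 kcal/mol: 1.7 kcal/mol apart, inside the coarser rule's margin of 2.0 kcal/mol. With the class known, -32.9 kcal/mol plus 16.6 kcal/mol comes to -16.3 kcal/mol, which leaves 0.2 kcal/mol to the computed -16.5 kcal/mol, inside the class's margin of 0.8 kcal/mol; here the class's rule comes nearer.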